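Start with what sits on the reacting atoms in this drawing: `O=C1CC[N+:9](=[CH2:6])[N-:8]1.CC(C)C[C:3]#[CH:2]>>CC(C)C[C:3]1=[CH:2][N:8]2C(=O)CC[N:9]2[CH2:6]1`. Partner A is `[CH2:6]=[N+:9]1CCC(=O)[N-:8]1`, which bears C6, N8 and N9, and partner B is `[CH:2]#[C:3]CC(C)C`, which bears C2 and C3. Take partner A. C6 is a methylene end, doubly bonded to N9, and N9 carries the formal positive charge. N8 is bonded to N9 in the ring, carries the formal negative charge and also bears the ring carbonyl group. Now partner B. C3 bears the isobutyl group, and C2 is the terminal carbon with its hydrogen, joined to C3 by a triple bond.

Which bonds have to form? Two: C6-C3 and N8-C2. The product is a bicycle of two fused five-membered rings. In the product, C6-N9 is a single bond and C3-C2 a double bond.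

The step drawn here, read from left to right, is a 1,3-dipolar cycloaddition of an azomethine imine to an alkyne.

What would you expect from the structures alone? The forecaster judged that the barrier would be set by a reactive partner A meeting an alkyne with no activating group. It reasoned that the isobutyl group would add cost at C3, and that the acyl group would slow N8. The forecaster argued that C6 was the most polarised atom of partner A, and that delocalisation into the carbonyl would hold N8 back. The forecaster expected C6-C3 to be further along than N8-C2 at the transition state. C6-C3 should also be the shorter of the two distances.

Now to the transition state itself. The calculation locates it with a single imaginary frequency of 391i cm-1, and the path runs in one stage. How long are the forming bonds there? The optimised structure has C6-C3 at 2.20 Å and N8-C2 at 2.24 Å at the transition state. The forecast of 2.25 Å for C6-C3 proved 0.05 Å too long, which counts as a hit. The forecast of 2.45 Å for N8-C2 proved 0.21 Å too long. For scale, the path ends with C6-C3 measuring 1.52 Å at the product end of the path and N8-C2 measuring 1.39 Å.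

How far has each bond come? Charges are IAO charges and bond orders are Wiberg bond orders in the IAO basis, at B3LYP-D3(BJ)/def2-SVP. You find C6-C3 with a bond order of 0.33 at the transition state and N8-C2 with a bond order of 0.27. C6-C3 has covered 33% of the way to its product bond order, and N8-C2 has covered 25% of the way to its product bond order. The multiple bonds of the two partners stand at C6-N9 with a bond order of 1.40 and C3-C2 with a bond order of 2.50. The two forming bonds have made 29% of their change in bond order on average, and the saddle point is early. The blind forecast that C6-C3 would be further along than N8-C2 at the transition state has the numbers leaning in its favour: they put C6-C3 ahead, though not by enough on every measure for a firm call.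

Does charge pass between the partners? You can read that from a net charge of 0.02 e on partner A at the transition state and a net charge of -0.02 e on partner B at the transition state. And which pair of frontier orbitals lies closer? The gap from the HOMO of partner B to the LUMO of partner A at B3LYP-D3(BJ)/def2-SVP, 5.6 eV, is smaller than the gap from the HOMO of partner A to the LUMO of partner B at B3LYP-D3(BJ)/def2-SVP, 7.3 eV.

How high is the climb? Here the level is ωB97M-V/def2-TZVP//B3LYP-D3(BJ)/def2-SVP in the gas phase, energies are told in electronic energy with zero-point energy and a barrier is measured from the complex of the two partners, save where something else is named. The calculation gives a barrier of 17.6 kcal/mol above the complex of the two partners, in electronic energy with zero-point energy at ωB97M-V/def2-TZVP//B3LYP-D3(BJ)/def2-SVP in the gas phase. The blind forecast of 18.0 kcal/mol for the barrier in electronic energy with zero-point energy above the complex of the two partners at ωB97M-V/def2-TZVP//B3LYP-D3(BJ)/def2-SVP in the gas phase proved 0.4 kcal/mol too high, which counts as a hit.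

And where does the step end? You arrive at a reaction energy that comes to -47.4 kcal/mol between the minima at the two ends of the path, in electronic energy with zero-point energy at ωB97M-V/def2-TZVP//B3LYP-D3(BJ)/def2-SVP in the gas phase.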